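`FC(F)(F)[C:3]([CH:6]=[CH2:4])=[CH2:9].NC(=O)[CH:8]=[CH2:2]>>NC(=O)[C@H:8]1[CH2:4][CH:6]=[C:3](C(F)(F)F)[CH2:9][CH2:2]1`

`C[C:3]([CH:6]=[CH2:4])=[CH2:9].NC(=O)[CH:8]=[CH2:2]>>C[C:3]1=[CH:6][CH2:4][C@@H:8](C(N)=O)[CH2:2][CH2:9]1`

Each of the two reactions drawn here, read from left to right, is a Diels-Alder reaction.

Same in both: the partner is acrylamide, a vinyl unit C8-C2 with the carbamoyl group on C8 and C2 as the bare methylene end. Also the same: a four-carbon diene chain running C4, C6, C3, C9, drawn with double bonds C4-C6 and C3-C9 joined by the single bond C6-C3. Two bonds form, C4-C8 and C9-C2, and no bond breaks. C4-C6, C3-C9 and C8-C2 each drop to a single bond, and C6-C3 rises to a double bond. The one change is the group on C3: the trifluoromethyl member carries a trifluoromethyl group there, the methyl member a methyl group. C3 is an inner carbon of the diene. It takes part in neither new bond, and the group stands right next to C9, which does. Each product is a cyclohexene, a six-membered carbon ring running C8, C4, C6, C3, C9, C2, with its double bond at C6-C3. The varied group sits on C3 and the carbamoyl group on C8, across the ring from it.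

One set of geometries, from the gas phase, serves both media; at 1.0 kcal/mol or less a gap counts as too close to call; the two barriers have one kind of zero: the separated molecules; every barrier below is an electronic energy at B3LYP-D3(BJ)/def2-SVP.

The barriers in the gas phase are 8.9 kcal/mol for the trifluoromethyl member and 10.3 kcal/mol for the methyl member, a gap of 1.4 kcal/mol with the trifluoromethyl member as the lower.

The trifluoromethyl member's barrier stands at 9.1 kcal/mol and the methyl member's at 11.4 kcal/mol in a conductor-like polarizable continuum model of toluene: the two lie 2.3 kcal/mol apart, and the trifluoromethyl member has the lower barrier.

Between the gas phase and the conductor-like model of toluene the two barriers move by +0.2 kcal/mol (the trifluoromethyl member) and +1.1 kcal/mol (the methyl member); taken as the methyl member's barrier less the trifluoromethyl member's, the gap is +1.4 kcal/mol in the gas phase and +2.3 kcal/mol in the conductor-like model of toluene, a move of 0.9 kcal/mol.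

Over 3,493 counted pairs, made of 3,736 reactions of this class, a single barrier moves by a median of 0.4 kcal/mol, the gap of a pair by a median of 0.2 kcal/mol, signs left aside; eight of ten gaps keep within 0.5 kcal/mol; among the 2,041 pairs with a called gap in the gas phase the order is the same in the conductor-like model of toluene for 1,891, the other way round for none and too close to call for 150; this pair is among those counted.

When a further pair of the class is taken up, carry the gap over from the gas phase to the conductor-like model of toluene unchanged and allow 0.5 kcal/mol, which covers eight cases of ten; the barriers themselves move at least twice as far: 0.4 kcal/mol in the median against 0.2 kcal/mol; how true the continuum model is lies outside these numbers.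

Here the gap moves by 0.9 kcal/mol and so lies beyond the 0.5 kcal/mol that eight of ten keep; the trifluoromethyl member has the lower barrier in the gas phase and in the conductor-like model of toluene alike: the order holds.

How often such an estimate holds was counted on some computed cases of the class; for further cases it may hold less often.

The members are compared by their endo transition states, and the exo ones are left out. Outside that comparison, on the same geometries, the more reliable ωB97M-V/def2-TZVP gives gas-phase barriers of 16.0 kcal/mol for the trifluoromethyl member and 17.4 kcal/mol for the methyl member.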